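`C[C:7]#[N+:3][CH2-:8].CC[C:5]#[CH:4]>>CC[C:5]1=[CH:4][CH2:8][N:3]=[C:7]1C`

`C[C:7]#[N+:3][CH2-:8].C[Si](C)(C)[C:5]#[CH:4]>>C[Si](C)(C)[C:5]1=[CH:4][CH2:8][N:3]=[C:7]1C`

As drawn, from left to right, either reaction is a 1,3-dipolar cycloaddition of a nitrile ylide to an alkyne.

The nitrile ylide is the same in both: a methyl group on C7, C7 tied to N3 by a triple bond, and N3 tied to the methylene end C8, which carries the negative charge while N3 carries the positive one. The way the partners join is the same as well. In each case the alkyne offers C5 and C4, and C4 is the end that carries a hydrogen. Two bonds form, C7-C5 and C8-C4, and the drawing shows no bond breaking. C5-C4 is a triple bond in the alkyne and a double bond in the product, and the carbon-nitrogen triple bond of the ylide likewise ends up double. One group differs. The ethyl member has an ethyl group on C5, and the trimethylsilyl member has a trimethylsilyl group there, with silicon bonded straight to C5. That group sits directly on an atom that takes on a new bond, the C7-C5 bond. Each product is a neutral five-membered ring holding one nitrogen. Going round it from the varied carbon: C5, C4, C8, N3, C7, back to C5. The ring keeps the methyl group on C7 and the varied group on C5, next to that methyl-bearing carbon.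

Every barrier below is an electronic energy at B3LYP-D3(BJ)/def2-SVP; one set of geometries, from the gas phase, serves both media; either member's barrier starts from the separated molecules; gaps of 1.0 kcal/mol or less are left uncalled. In the gas phase the calculation gives 6.4 kcal/mol for the ethyl member and 2.7 kcal/mol for the trimethylsilyl member; between the two lies a gap of 3.7 kcal/mol, the trimethylsilyl member being the lower. In a conductor-like polarizable continuum model of toluene one finds a barrier of 7.3 kcal/mol for the ethyl member and of 3.6 kcal/mol for the trimethylsilyl member: the two lie 3.7 kcal/mol apart, and the trimethylsilyl member has the lower barrier. The ethyl member's barrier moves by +0.9 kcal/mol from the gas phase to the conductor-like model of toluene, the trimethylsilyl member's by +0.9 kcal/mol; the gap, the trimethylsilyl member's barrier less the ethyl member's, stays at -3.7 kcal/mol: unchanged to the tenth. For the 242 pairs counted in this class, which 245 reactions make up, the sizes of the moves have these medians: 1.0 kcal/mol for a barrier, 0.2 kcal/mol for a gap; for eight of ten gaps the move is 0.5 kcal/mol or less; of the 167 pairs with a called gap in the gas phase the order is the same in the conductor-like model of toluene for 159, the other way round for none and too close to call for 8; this pair is one of those counted. When a further pair of the class is taken up, the gap in the gas phase stands for the gap in the conductor-like model of toluene, give or take 0.5 kcal/mol in eight cases of ten; a barrier by itself moves by 1.0 kcal/mol in the median, at least twice as far as a gap (0.2 kcal/mol); these numbers leave aside how near the continuum model comes to the truth. With 0.0 kcal/mol, the move of this pair's gap lies within the allowance of 0.5 kcal/mol; the order of the two holds, with the trimethylsilyl member the lower in the gas phase as in the conductor-like model of toluene.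

How often such an estimate holds was counted on some computed cases of the class; for further cases it may hold less often.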